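In `COc1cccc([C:7]2=[CH:9][C@@H:4](C)[O:8][C:2](=O)[CH2:6]2)c1>>COc1cccc([C:7](/[CH:9]=[CH:4]\C)=[CH2:6])c1.O=[C:2]=[O:8]` the bonds to be broken are C6-C2 and C4-O8, the double bonds to be made are C6-C7, C9-C4 and O8-C2, and C7-C9 drops to a single bond. As drawn, from left to right, this step is a retro-hetero-Diels-Alder loss of carbon dioxide from a 3,6-dihydro-2-pyranone to a diene. The reactant `COc1cccc([C:7]2=[CH:9][C@@H:4](C)[O:8][C:2](=O)[CH2:6]2)c1` is a six-membered cyclic ester, and its ring runs from C2 through O8, C4, C9, C7 and C6 back to C2. C2 is the carbonyl carbon of the ester group: it bears an exocyclic oxygen by a double bond, and single bonds to the ring oxygen O8 and to the methylene carbon C6. C4 is the stereocentre of the ring as drawn; it bears a methyl group and one hydrogen and is bonded to O8 and C9. C9 carries one hydrogen and is joined to C7 by the one carbon-carbon double bond of the ring. C7 bears the aryl substituent, a phenyl ring with a methoxy group meta to the point of attachment, and is bonded to C6, which has two hydrogens. The aryl ring, its methoxy group and the methyl group on C4 keep all their bonds as drawn. With C6-C2 and C4-O8 gone, the ring is cut into two fragments. One is the open-chain diene `[CH2:6]=[C:7](/[CH:9]=[CH:4]\C)c1cccc(OC)c1`, in which C6 is a terminal methylene, C7 holds the aryl group, and C4 bears the methyl group and one hydrogen and is no stereocentre, its new double bond drawn with the methyl group and C7 on the same side. The other is carbon dioxide `O=[C:2]=[O:8]`, whose carbon is C2 and whose oxygens are O8 and the former carbonyl oxygen. Geometries from B3LYP-D3(BJ)/def2-SVP; on them electronic energies in the gas phase, barriers from the reactant at its lowest located minimum. This step's barrier is 41.6 kcal/mol at B3LYP/def2-SVP and 40.1 kcal/mol at B3LYP-D3(BJ)/def2-SVP: it moves by -1.5 kcal/mol. Among the 476 steps of its class computed alike the median move is -1.0 kcal/mol; between -1.7 kcal/mol and -0.1 kcal/mol lie eight of ten: this step lies inside that span. Add the class's median to a barrier at B3LYP/def2-SVP: in eight of ten or more of these steps the sum lay within 0.9 kcal/mol of the barrier at B3LYP-D3(BJ)/def2-SVP; on a next step of the class allow for as much. Tried on this step: 40.6 kcal/mol expected, 40.1 kcal/mol found at B3LYP-D3(BJ)/def2-SVP: off by 0.5 kcal/mol, inside the allowance.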